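Here is the step, and I read it as drawn: `O=C(c1cnn2c1[n:9]nc(c2CC)C(CC)=O)N.[CH3:4][Cl:5]>>c1(n2ncc(C(N)=O)c2[n+:9](nc1C(CC)=O)[CH3:4])CC.[Cl-:5]`. The forecaster's first thought was that two neutral partners would become a charge-separated pair. The change drawn is an SN2 attack on an alkyl halide by the ring nitrogen of a pyridine-type ring.

I check the drawing before going further. The substrate is a six-membered ring fused to a five-membered ring. N9 is bonded to another ring nitrogen and to a fusion carbon. The six-membered ring carries a ketone group and an ethyl group. The five-membered ring carries a carboxamide. In the product, N9 bears the methyl group and a formal positive charge. Chloride stands alone with a negative charge. One bond forms, N9-C4. One bond breaks, C4-Cl5.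

Now I go through the forecaster's reasoning. The forecaster judged N9 to be a poor nucleophile. It reasoned that the lone pair would lie in the plane of an electron-deficient ring. It argued that the ketone group and the carboxamide would withdraw electron density and destabilise positive charge on the ring. It thought that the polarisable ring would offset part of the cost of separating charge. It expected the barrier to lie somewhat above that of a simple pyridine-type nucleophile. It reasoned that a weak nucleophile and a strongly uphill step should leave C4-Cl5 stretched at the transition state. It expected N9-C4 to be longer than a normal bond there.

I turn to the numbers. Both geometries and energies come from the neural network potential OrbMol v2. Barriers count from the complex of the two partners, in gas-phase electronic energy, unless noted.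

How high is the step? The computation returns a barrier that comes to 43.2 kcal/mol. The blind guess of 36.0 kcal/mol for the barrier lies 7.2 kcal/mol under the calculated value. The path began from a single initial conformer.

Next I want the two changing bonds, one at a time. GFN2-xTB yielded both the charges and the Wiberg bond orders.

I take the bond that breaks. The reactant side has C4-Cl5 of length 1.79 Å at the path's start. At the transition state I read a bond order of 0.41 for C4-Cl5 at the saddle and a C4-Cl5 distance of 2.36 Å at the saddle point. The guess of 2.42 Å for C4-Cl5 is 0.06 Å longer than the calculated value.

Now the bond that forms. The product side has an N9-C4 length of 1.46 Å at the path's end. At the transition state I read a bond order of 0.49 for N9-C4 in the transition state and an N9-C4 distance of 1.85 Å at the transition state. The forecast of 1.90 Å for N9-C4 is 0.05 Å longer than the calculated value. The potential aims to copy ωB97M-V/def2-TZVPD.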